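In `CC(C)C/[CH:9]=[CH:3]/[CH2:4][B:1]1OCCO1>>CC(C)C[C@@H:9]([CH:3]=[CH2:4])[B:1]1OCCO1`, B1-C9 forms. B1-C4 breaks. As drawn, from left to right, this step is a 1,3-borotropic shift of an allylboron compound. Both sides are single molecules, isomers of each other: one reactant, one product, no partner, nothing lost. Reactant first. B1 is part of a five-membered ring made of B1, two oxygens and a two-carbon bridge between those oxygens. Its third bond is to C4, a methylene carbon joined on its other side to C3. C3 is an alkene carbon with one hydrogen, and C3-C9 is the double bond, drawn trans. C9 carries one hydrogen and an isobutyl group, attached through that group's methylene carbon. Read along the chain, the reacting atoms are B1, C4, C3 and C9, with boron at one end and the isobutyl-bearing carbon at the other. Nothing else is touched: the ring oxygens, the bridge and the isobutyl group are drawn the same on both sides. The hydrogens stay where they are too: C4 has two on both sides, C3 has one, C9 has one. Two carbon-carbon bonds change in the same step as the bonds to boron. C4-C3 rises to a double bond. C3-C9 drops to a single bond. What is new in the product: C9 now bears B1, C3, the isobutyl group and its hydrogen, four different substituents, and the drawing fixes one configuration at this new stereocentre, which the reactant lacks. C3 and C4 now make up a terminal vinyl group, with C4 a methylene end free of boron. B1 keeps its ring, and its third bond is now to C9. Both barriers count from the reactant at its lowest located minimum, at B3LYP-D3(BJ)/def2-SVP, with geometries and harmonic frequencies of that level, as an ideal gas at 298.15 K and 1 atm; in this class one molecule passes through the saddle point. From electronic to Gibbs free energy a barrier adds three changes: zero-point energy, thermal enthalpy, and entropy times minus the temperature. This reaction's barrier: 42.4 kcal/mol in electronic energy, 44.3 kcal/mol in free energy; the correction is +1.9 kcal/mol. The entropy term alone comes to +3.6 kcal/mol: a single molecule keeps its translation and nearly all its rotation on the way to the saddle point. Four in five of 131 counted reactions of the class show a correction from +1.4 kcal/mol to +4.1 kcal/mol, median +2.8 kcal/mol; here it lies inside that range. For a further reaction of the class: its electronic barrier plus 2.8 kcal/mol, margin 1.4 kcal/mol: enough in at least four of five counted reactions. This reaction's own sum, 45.2 kcal/mol, misses the computed 44.3 kcal/mol by 0.9 kcal/mol: inside the margin.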